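Notes to self on this step, straight from the drawing. The ylide `C/[N+:3]([CH2-:7])=[CH:1]\C#N` carries a cyano group on C1 and a methyl group on N3, its middle atom. N3 has the formal positive charge. C7, at the other end, has the formal negative charge and carries only hydrogens. The alkene `CC(=O)O[CH:8]=[CH2:4]` has an acetoxy group on C8, attached through its oxygen, and C4 is a plain methylene end. The whole reaction as drawn: `C/[N+:3]([CH2-:7])=[CH:1]\C#N.CC(=O)O[CH:8]=[CH2:4]>>CC(=O)O[C@@H:8]1[CH2:7][N:3](C)[C@@H:1](C#N)[CH2:4]1`. The step drawn here, read from left to right, is a 1,3-dipolar cycloaddition of an azomethine ylide to an alkene.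

On the product side stands `CC(=O)O[C@@H:8]1[CH2:7][N:3](C)[C@@H:1](C#N)[CH2:4]1`, a neutral five-membered ring made of N3, C1, C4, C8 and C7. C1-C4 is a new bond, joining the cyano-bearing carbon of the ylide to the methylene end of the alkene. C7-C8 is the other new bond, joining the methylene end of the ylide to the acetoxy-bearing carbon of the alkene. C4-C8 drops to a single bond. The carbon-nitrogen double bond at C1 is gone, and N3 is now a neutral amine nitrogen bonded to C1, C7 and its methyl group. As drawn, C1 and C8 are stereocentres in the product, each bearing one hydrogen.

The geometries come from B3LYP-D3(BJ)/def2-SVP and stay the same at both levels; reaction energies are differences between the separate, relaxed molecules of the two sides; the comparison is of electronic energies in the gas phase. From B3LYP/def2-SVP to B3LYP-D3(BJ)/def2-SVP this step's reaction energy goes from -50.7 kcal/mol to -57.6 kcal/mol; the shift is -6.9 kcal/mol. Among the 449 steps counted for this class, shifts run from -9.3 kcal/mol to -6.5 kcal/mol in eight cases of ten, with a median of -8.0 kcal/mol; among those counted, this step lies inside that span. Given a further step of the class, take 8.0 kcal/mol off the value at B3LYP/def2-SVP, and the result estimates its reaction energy at B3LYP-D3(BJ)/def2-SVP; the margin is 1.5 kcal/mol (how far the span above reaches from its median); such a margin covers the move from one level to the other and says nothing of the error left at the second. On this step: -50.7 kcal/mol less 8.0 kcal/mol gives -58.7 kcal/mol; the calculation at B3LYP-D3(BJ)/def2-SVP has -57.6 kcal/mol; 1.1 kcal/mol apart, inside the margin. With the geometries unchanged, a better level, ωB97M-V/def2-TZVP, gives this step a reaction energy of -66.2 kcal/mol.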